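In the diazo compound `COC(=O)[C:2](C(C)=O)=[N+:9]=[N-:5]` the carbon C2 carries a methyl ester group and an acetyl group besides the diazo unit, whose inner nitrogen is N9 and whose terminal nitrogen is N5. Its partner `C1[CH:3]=[CH:1]1` is a three-membered ring in which C3 and C1 share the double bond and are bridged by one methylene group. As drawn, C2-C3 forms and N5-C1 forms, and the product `COC(=O)[C@@:2]1(C(C)=O)[N:9]=[N:5][C@@H:1]2C[C@H:3]12` holds a five-membered ring fused to a cyclopropane.

From the structures alone, the forecaster reasoned that the two carbonyl groups on the diazo carbon should stabilise the dipole. It reasoned that the bent double bond of the small ring should need little distortion on the way to the saddle point, so that the barrier should lie below that of an ordinary alkene with the same dipole. For the reaction energy, the forecaster argued that the exchange of two pi bonds for two sigma bonds should release energy, and that the change from cyclopropene to cyclopropane should add to it. Against this the forecaster weighed the expected loss of conjugation at the diazo carbon and the expected cost of the ring fusion.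

For everything that follows, the level is ωB97M-V/def2-TZVP//B3LYP-D3(BJ)/def2-SVP in the gas phase and the energies are given in electronic energy, unless something else is named; a barrier is counted from the separated molecules. With the reacting atoms in a ring of five atoms, the saddle point stands at a barrier of 14.8 kcal/mol in electronic energy above the separated molecules at ωB97M-V/def2-TZVP//B3LYP-D3(BJ)/def2-SVP in the gas phase. On the height of this climb, the blind forecast of 12.0 kcal/mol for the barrier in electronic energy above the separated molecules at ωB97M-V/def2-TZVP//B3LYP-D3(BJ)/def2-SVP in the gas phase came out 2.8 kcal/mol too low. The blind forecast of -50.0 kcal/mol for the reaction energy in electronic energy between the separate, relaxed molecules of the two sides at ωB97M-V/def2-TZVP//B3LYP-D3(BJ)/def2-SVP in the gas phase came out exactly right, which counts as a hit.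

The same saddle point can also be referred to another starting point. For the two partners already in contact, the calculation finds a barrier of 19.2 kcal/mol in electronic energy above the complex of the two partners at ωB97M-V/def2-TZVP//B3LYP-D3(BJ)/def2-SVP in the gas phase. For the geometry's own level, counted from the complex of the two partners the barrier in electronic energy at B3LYP-D3(BJ)/def2-SVP in the gas phase is 6.0 kcal/mol higher than counted from the separated molecules. One caution: in a basis of this size each partner borrows the other's basis functions once the two are close, which lowers the complex and the transition state by a few kcal/mol against the separated molecules (basis-set superposition).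

What remains is the choice of level on fixed geometries: on the geometries optimised at B3LYP-D3(BJ)/def2-SVP, the saddle point's and those of the minima on both sides, the barrier in electronic energy above the separated molecules in the gas phase comes to 9.6 kcal/mol at B3LYP-D3(BJ)/def2-SVP, 13.0 kcal/mol at B3LYP-D3(BJ)/def2-TZVP, 12.0 kcal/mol at PBE0-D3(BJ)/def2-TZVP, 15.1 kcal/mol at ωB97X-D/6-311+G(d,p) and 14.8 kcal/mol at ωB97M-V/def2-TZVP. Among the individual shifts, in electronic energy in the gas phase, the change from B3LYP-D3(BJ)/def2-SVP to B3LYP-D3(BJ)/def2-TZVP//B3LYP-D3(BJ)/def2-SVP raises the barrier, counted from the separated molecules, by 3.4 kcal/mol. With the other hybrid functional, in electronic energy in the gas phase, the change from B3LYP-D3(BJ)/def2-SVP to PBE0-D3(BJ)/def2-TZVP//B3LYP-D3(BJ)/def2-SVP raises the barrier, counted from the separated molecules, by 2.4 kcal/mol. Finally, in electronic energy in the gas phase, the change from B3LYP-D3(BJ)/def2-SVP to ωB97X-D/6-311+G(d,p)//B3LYP-D3(BJ)/def2-SVP raises the barrier, counted from the separated molecules, by 5.5 kcal/mol.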